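`C[N-:7][N+:8]#[C:2]c1ccc(F)cc1.N#C/[CH:4]=[CH:9]\C#N`

Question: what does the group on C2 do to the barrier when `C[N-:7][N+:8]#[C:2]c1ccc(F)cc1` or `C[N-][N+]#CC(F)(F)F` adds to `N#C/[CH:4]=[CH:9]\C#N`?

In both members, C2 is the carbon end of the three-atom chain, N8 is its middle atom, and N7 is the nitrogen end, which carries a methyl group. The alkene carbons C4 and C9 each carry one cyano group, and these two groups stand cis. C2-C4 and N7-C9 form, closing a ring of five atoms. The one change is the group on C2, a 4-fluorophenyl ring in one member and a trifluoromethyl group in the other. It sits directly on an atom that gains a bond.

The forecaster reasoned that the two cyano groups would leave the alkene short of electrons. It argued that the filled orbital of the dipole should reach into the empty orbital of the alkene. The 4-fluorophenyl ring was expected to act as a mild donor and keep that filled orbital high. The trifluoromethyl group should pull electron density out of the dipole and lower that orbital, and it should offer the forming ring no conjugation. The forecaster concluded that the 4-fluorophenyl member would have the lower barrier, and it guessed a size for the gap.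

Barriers are counted from the separated molecules; unless something else is named they are given in electronic energy, in the gas phase, at ωB97M-V/def2-TZVP//B3LYP-D3(BJ)/def2-SVP. As to the order of the two members, the blind forecast that the 4-fluorophenyl member would have the lower barrier holds: the barrier in electronic energy above the separated molecules at ωB97M-V/def2-TZVP//B3LYP-D3(BJ)/def2-SVP in the gas phase for the trifluoromethyl member, 1.9 kcal/mol, is higher than that for the 4-fluorophenyl member, -4.8 kcal/mol. The blind forecast of 3.0 kcal/mol for the gap by which the 4-fluorophenyl member would lie below the other, both barriers taken in electronic energy above the separated molecules at ωB97M-V/def2-TZVP//B3LYP-D3(BJ)/def2-SVP in the gas phase, came out 3.7 kcal/mol too small. With the group changed on C2, the barrier in electronic energy above the separated molecules at ωB97M-V/def2-TZVP//B3LYP-D3(BJ)/def2-SVP in the gas phase of the 4-fluorophenyl member lies 6.7 kcal/mol below that of the trifluoromethyl member.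

Now to the two transition states. The bond orders are of Wiberg's kind, in the IAO basis, at B3LYP-D3(BJ)/def2-SVP. The group stands on C2. The next bond to ask about is C2-C4, then N7-C9 at the other end of the chain. On the position along the path, the transition state is early in both members. For these two bonds and for how evenly they form, the two members are about the same in the mean share of their change in bond order that the two forming bonds have made, the share of its change in bond order that C2-C4 has made, the share of its change in bond order that N7-C9 has made and the synchronicity, all at the transition state.

The step ends at the ring `CN1N=C(c2ccc(F)cc2)[C@@H](C#N)[C@H]1C#N` in one member and `CN1N=C(C(F)(F)F)[C@@H](C#N)[C@H]1C#N` in the other. The calculation assigns the first a reaction energy for the 4-fluorophenyl member of -66.9 kcal/mol in electronic energy between the separate, relaxed molecules of the two sides at ωB97M-V/def2-TZVP//B3LYP-D3(BJ)/def2-SVP in the gas phase. The second has a reaction energy for the trifluoromethyl member of -65.9 kcal/mol in electronic energy between the separate, relaxed molecules of the two sides at ωB97M-V/def2-TZVP//B3LYP-D3(BJ)/def2-SVP in the gas phase. Finally, the barrier in electronic energy above the separated molecules at B3LYP-D3(BJ)/def2-SVP in the gas phase for the trifluoromethyl member, -2.8 kcal/mol, is higher than that for the 4-fluorophenyl member, -8.5 kcal/mol.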